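`Fc1ccc([CH2:1]/[CH:5]=[CH:6]\[CH:3]=[CH:2]/[CH:11]=[CH2:8])cc1>>Fc1ccc(/[CH:1]=[CH:5]/[CH:6]=[CH:3]\[CH:2]=[CH:11]/[CH3:8])cc1`

`c1ccc([CH2:1]/[CH:5]=[CH:6]\[CH:3]=[CH:2]/[CH:11]=[CH2:8])nc1>>c1ccc(/[CH:1]=[CH:5]/[CH:6]=[CH:3]\[CH:2]=[CH:11]/[CH3:8])nc1`

As drawn, from left to right, either reaction is a [1,7]-sigmatropic hydrogen shift.

Same in both: an open chain of seven carbons, running C1, C5, C6, C3, C2, C11, C8. In each reactant C1 is a saturated carbon carrying H1 and an aromatic ring, and C8 is a methylene end. H1 moves from one end of the chain to the other: H1-C8 forms and H1-C1 breaks. Along the chain, C5-C6, C3-C2 and C11-C8 each drop to a single bond, and C1-C5, C6-C3 and C2-C11 each rise to a double bond.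

The one changed group sits directly on C1, the carbon that gives up H1. In the 4-fluorophenyl member it is a benzene ring with fluorine on the ring carbon opposite the point of attachment. In the 2-pyridyl member it is a pyridine ring with the nitrogen right next to the attachment carbon. Each ring has six members and is bonded to the chain through one ring carbon. Each product has the ring on C1, now a double-bond carbon carrying one hydrogen, and a methyl group at C8.

Which barrier is the lower is said only for gaps over 1.0 kcal/mol; the level B3LYP-D3(BJ)/def2-SVP and the gas phase hold for every barrier here; the zero of both barriers is the reactant at its lowest located minimum; one set of geometries, from B3LYP-D3(BJ)/def2-SVP, serves both kinds of energy, and the harmonic frequencies come from there too; to get the zero-point-corrected energy, the harmonic vibrations' zero-point energy is added to the electronic energy.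

The 4-fluorophenyl member comes to a barrier of 18.2 kcal/mol in electronic energy, the 2-pyridyl member to one of 17.2 kcal/mol, a gap of 1.0 kcal/mol: too close to call.

The 4-fluorophenyl member's barrier stands at 15.6 kcal/mol and the 2-pyridyl member's at 14.5 kcal/mol in the zero-point-corrected energy: the 2-pyridyl member has the lower one, by 1.1 kcal/mol.

The barriers move by -2.6 kcal/mol for the 4-fluorophenyl member and by -2.7 kcal/mol for the 2-pyridyl member between electronic energy and the zero-point-corrected energy; the gap, the 2-pyridyl member's barrier less the 4-fluorophenyl member's, goes from -1.0 kcal/mol to -1.1 kcal/mol: a move of 0.1 kcal/mol.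

For the 164 pairs counted in this class, which 66 reactions make up, the median size of a barrier's move is 2.6 kcal/mol, that of a gap's move 0.1 kcal/mol; 0.2 kcal/mol or less holds for eight of ten gaps; among the 102 pairs with a called gap in electronic energy the order is the same in the zero-point-corrected energy for 97, the other way round for none and too close to call for 5; the count holds this pair too.

With a further pair of the class in view, the gap in the zero-point-corrected energy is usually found within 0.2 kcal/mol of the gap in electronic energy; against a gap's 0.1 kcal/mol, a barrier's own median move is 2.6 kcal/mol: twice as much or more; the 0.2 kcal/mol comes from the spread of the gaps' moves and holds nothing of the error of the harmonic treatment.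

This pair's own move of the gap, 0.1 kcal/mol, lies within the 0.2 kcal/mol of eight in ten; the order of the two is too close to call in electronic energy and called in the zero-point-corrected energy, with the 2-pyridyl member the lower.

How often such an estimate holds was counted on some computed cases of the class; for further cases it may hold less often.

The electronic barriers are better taken from ωB97M-V/def2-TZVP, which on the same geometries gives 25.2 kcal/mol for the 4-fluorophenyl member and 23.9 kcal/mol for the 2-pyridyl member.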